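`[H]/[O+]=[C-:9]\[C:8](=[C:2]=C)[CH:7]=C`

Two bonds carry this rearrangement: C2-C7 forms and C7-C8 breaks. The reactant is `[H]/[O+]=[C-:9]\[C:8](=[C:2]=C)[CH:7]=C`, the product `C=[C:2]([C:8]#[C:9]O)[CH:7]=C`. In the reactant C8 is the branching carbon. It holds the carbon C9, which is drawn with a negative formal charge next to a positively charged oxygen that bears a hydrogen; it holds the allene carbon C2 through a double bond; and it holds C7, the inner carbon of a vinyl group. In the product the vinyl group stands on C2, and C8 and C9 are joined by a triple bond that ends in a hydroxyl group. The vinyl group therefore moves from one carbon to its neighbour. In the drawn structures C2-C8 and the bond from C9 to oxygen each drop to a single bond, while the link between C8 and C9 goes from single to triple. The reacting atoms C2, C7 and C8 form a ring of three atoms at the transition state.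

The drawn structures leave several matters open. Where on the path does the transition state lie? How far has each of the two bonds to C7 come at that point? Does an intermediate interrupt the shift? How high is the barrier?

Two conventions are needed to take these up. On the bonds, bond orders are Wiberg bond orders in the IAO basis. On the energies, barriers are counted from the minimum at the reactant end of the path; unless something else is named they are given in electronic energy, in the gas phase, at B3LYP-D3(BJ)/def2-SVP.

As to the form of the profile, the path has a single stage. The place of the saddle point is the next matter, and here the transition state comes at 29% of the stretch of the path in which the bonds change. What deserves attention at this geometry is the carbon C7, which is in contact with both C2 and C8. In the computed path, 29% into the stretch of the path in which the bonds change, the electronic energy at B3LYP-D3(BJ)/def2-SVP in the gas phase stands at 31.4 kcal/mol above the minimum at the reactant end of the path; C2-C7 is 1.87 Å long (bond order 0.45), C7-C8 is 1.54 Å long (0.79). On the relative progress of the two bonds, at the transition state, C7-C8 is less advanced than C2-C7. In terms of overall position, judged by how far the bond changes have come, the transition state is early.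

The height of this point is the quantity of most interest to a reader who compares such shifts. The path's own level yields a barrier in electronic energy above the minimum at the reactant end of the path at B3LYP-D3(BJ)/def2-SVP in the gas phase that comes to 31.4 kcal/mol. A single-point energy on the same geometries returns a barrier in electronic energy above the minimum at the reactant end of the path at ωB97M-V/def2-TZVP//B3LYP-D3(BJ)/def2-SVP in the gas phase that comes to 38.4 kcal/mol. Both values are model results, and nothing in the present data decides between them.

Beyond the saddle point the question is where each bond passes the middle of its change. For the new bond, C2-C7 reaches half of its change at 34% of the stretch of the path in which the bonds change. For the old one, C7-C8 reaches half of its change at 49% of that stretch.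

What remains is the product end, where the points of interest are the distance that now separates C7 from C8, the length of the bond from C7 to C2, and the energy relative to the start. According to the calculation, 99% into the stretch of the path in which the bonds change, the electronic energy at B3LYP-D3(BJ)/def2-SVP in the gas phase stands at 9.5 kcal/mol below the minimum at the reactant end of the path; C2-C7 is 1.51 Å long (bond order 0.99), C7-C8 is 2.32 Å long (0.03).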